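Notes for later, two drawings to start from: the first reaction, `C=[C:11]=[CH:5][CH:3](N)[CH:10]=O>>C=[C:11]([CH:10]=O)/[CH:5]=[CH:3]\N`, and the second reaction, `N/[C:8](O)=[CH:7]/[CH:2]=O>>N[CH:8](O)[CH:7]=[C:2]=O`.

Take the first reaction on its own. What goes in is one open chain of five carbons with two heteroatoms on it, a nitrogen and an oxygen. At one end sits a methylene carbon, double-bonded to C11, and C11 is double-bonded in turn to C5: two double bonds meet at one carbon, an allene. C5 carries one hydrogen and a single bond to C3. C3 holds four different things: one hydrogen, an amino group, C5 and the formyl carbon C10. C10 carries a doubly bonded oxygen and its own hydrogen, an aldehyde end. There is no ring in the drawing and no formal charge.

Now the bonds. C11-C10 forms. C10-C3 breaks. Read with both ends in view, the formyl group has moved off C3 and onto C11, the central carbon of the allene, and it moves as one unit, its oxygen and its hydrogen still attached. C3 and C11 are both bonded to C5, so the formyl carbon goes from one neighbour of C5 to the other. C5-C3 rises to a double bond, and C11-C5 drops to a single bond. The reacting atoms C11, C5, C3 and C10 form a ring of four atoms at the transition state. On the right of the arrow the allene is gone. In its place stand two double bonds separated by one single bond: the methylene double bond on C11, which stays, and the new one between C5 and C3. The amino group has stayed on C3, and it now sits on a doubly bonded carbon. The straight chain of five carbons has become a branched one: four carbons in a row, with the formyl carbon as a branch at C11. Every hydrogen stays on the atom that held it at the start, and none of the four bonds that change ends at a hydrogen.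

The level is ωB97M-V/def2-TZVP on geometries from B3LYP-D3(BJ)/def2-SVP in the gas phase throughout; each barrier is counted from the minimum at the reactant end of the path. A frequency calculation at B3LYP-D3(BJ)/def2-SVP gives the zero-point and thermal terms; the temperature is 298.15 K. For the first reaction, in kcal/mol: 55.9 in electronic energy, 54.5 with zero-point energy, 54.2 as an enthalpy, 55.5 as a free energy (harmonic, 1 atm), 54.9 as a free energy (low modes after Grimme, 1 M).

The second reaction starts from one open chain of three carbons with three heteroatoms on it: a nitrogen and two oxygens. C8 holds an amino group and a hydroxy group and is double-bonded to C7, and C7 carries one hydrogen. C7 is single-bonded to C2. C2 is a formyl carbon: it holds a doubly bonded oxygen and H2, the aldehyde hydrogen. One end of the chain carries both the nitrogen and the hydroxy oxygen on a doubly bonded carbon, and the other end is an aldehyde.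

Its bonds next. C8-H2 forms. C2-H2 breaks. H2 has gone from one end of the chain to the other, from C2 across to C8, and C7 keeps its own hydrogen. C2-C7 rises to a double bond, and C8-C7 drops to a single bond. The reacting atoms C8, C7, C2 and H2 form a ring of four atoms at the transition state. On the right of the arrow C8 has four single bonds, to the amino group, the hydroxy group, the former H2 and C7. C2 has two double bonds, one to C7 and one to its oxygen: a ketene end, with the formyl hydrogen gone from it.

The barrier of the second reaction, kind by kind, in kcal/mol: 56.6 (electronic energy), 53.7 (with zero-point energy), 53.2 (enthalpy), 54.3 (free energy, harmonic, 1 atm), 54.3 (free energy, low modes after Grimme, 1 M).

Each drawing has one molecule on the left of the arrow and one on the right. From 1 atm to 1 M neither free-energy barrier moves: in each reaction one species becomes one saddle point. Apart from the standard state, the last step moves the first reaction's barrier by about -0.5 and the second's by about 0.0 kcal/mol: the low modes' treatment after Grimme.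

Lay the two drawings next to each other and the shape of the change is shared. In each, something moves from one carbon to a carbon two positions away, across a carbon that stays bonded to both. In each, one bond forms, one bond breaks, and two carbon-carbon bonds change order, with a double bond trading places with the single bond next to it. In each, the reacting atoms form a ring of four atoms at the transition state. The differences are plain too. What moves in the first reaction is a formyl group, bound through its carbon; what moves in the second reaction is one hydrogen. The first reaction starts with two double bonds meeting at one carbon and ends without them, and the second reaction ends with two double bonds meeting at one carbon and starts without them. The nitrogen sits on the carbon that gives up the group in the first reaction, and on the carbon that takes up the hydrogen in the second reaction. The skeleton of the first reaction changes from a straight chain to a branched one, and the skeleton of the second reaction stays a chain of three carbons.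

Side by side, one or more of the bonds that form or break in the second reaction end at a hydrogen atom, in the first reaction none does; both start from one molecule and end as one; the two are paired because their electronic barriers lie within 5.0 kcal/mol, their heavy atoms within three, they share no molecule and are not of one class. The two barriers lie within 1.0 kcal/mol of each other at both ends of the series, in electronic energy and in free energy (low modes after Grimme, 1 M). Step by step, the first reaction's barrier less the second's changes by +1.5 with zero-point energy, by +0.2 on the way to enthalpy, by +0.2 on the way to free energy and by -0.6 kcal/mol in the last step: together +1.3 kcal/mol, from -0.7 kcal/mol in electronic energy to +0.6 kcal/mol in free energy (low modes after Grimme, 1 M); a plus raises the first reaction's barrier against the second's. The largest of the four parts is that of zero-point energy; among pairs of this kind (a hydrogen at the changing bonds in one reaction alone; both from one molecule to one) drawn as this one is, computed alike, in which one step leads at all, it is that step in 74 of every 100; the parts of zero-point energy and of the last step have opposite signs. With zero-point energy the second reaction's barrier changes by -2.9 and the first reaction's by -1.4 kcal/mol: the lower step, by 1.5 kcal/mol, is the second reaction's.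

C2-H2 sits at the aldehyde end of the second reaction's chain as drawn, on the carbon that also holds the doubly bonded oxygen. In the calculation, above 2,500 cm-1 the first reaction has seven modes in the reactant and seven at the saddle point, the second five and four; in both the first count equals the number of bonds to hydrogen atoms; the second reaction has one such mode fewer at its saddle point and one bond to hydrogen that breaks, C2-H2; the first reaction has none fewer and none that breaks. With the bonds to hydrogen on one side and everything else on the other, the first reaction's zero-point step has +0.7 from the modes above 2,500 cm-1 and -2.1 kcal/mol from all other modes together, the second's -3.9 and +1.0 kcal/mol: the part of the modes above 2,500 cm-1 is the lower in the second reaction, by 4.6 kcal/mol. Now the formyl shift and the hydrogen shift as a pair: in this pair, as in 79 of 100 of its kind, the lower zero-point step is that of the reaction with a hydrogen among the atoms whose bonds form or break; here every pair of the kind is counted, whichever step leads, and only the two zero-point steps are compared. Stretches of bonds to hydrogen make up the modes above 2,500 cm-1; the second reaction's saddle point has one such stretch fewer than the reactant, that of the bond to hydrogen that breaks, and that stretch's zero-point energy comes off the barrier; all other modes together take back 3.1 kcal/mol of the 4.6 kcal/mol that the modes above 2,500 cm-1 put between the two zero-point steps.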